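On the left of `C/[N:8]=[CH:2]/[CH:1]([NH2:5])[CH:9](C)C>>[H]/[N:5]=[CH:1]/[CH:2]([NH:8]C)[CH:9](C)C`, C1 carries an amino group, with N5 as its nitrogen, and an isopropyl group, joined through C9. Next door, C2 is double-bonded to N8, and N8 bears a methyl group. On the right, the isopropyl group stands on C2, and N8 carries the former H5, taken from the amino group. So C9-C2 forms and C1-C9 breaks, N8-H5 forms and N5-H5 breaks, C1-N5 rises to a double bond and C2-N8 drops to a single bond. A carbon group travels between the two carbons and a hydrogen travels between the two nitrogens, all in the same step.

The saddle point and the minima on both sides were optimised at B3LYP-D3(BJ)/def2-SVP in the gas phase, and at the saddle point the reacting atoms form a ring of six atoms. Two further levels, M06-2X/def2-TZVP and ωB97M-V/def2-TZVP, enter as single points on those geometries. As a synthetic chemist I meet a barrier in a paper as one number, always at some level. How high is this saddle point at its geometries' own level? What do the two single points give for the same step? How far does each one stand from the geometries' own level?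

What follows is electronic energy at B3LYP-D3(BJ)/def2-SVP in the gas phase wherever nothing else is named, with each barrier counted from the minimum at the reactant end of the path. The climb from the reactant comes out as a 53.6 kcal/mol barrier in electronic energy above the minimum at the reactant end of the path at B3LYP-D3(BJ)/def2-SVP in the gas phase. The first single point gives a 57.7 kcal/mol barrier in electronic energy above the minimum at the reactant end of the path at M06-2X/def2-TZVP//B3LYP-D3(BJ)/def2-SVP in the gas phase. The second single point gives a 58.5 kcal/mol barrier in electronic energy above the minimum at the reactant end of the path at ωB97M-V/def2-TZVP//B3LYP-D3(BJ)/def2-SVP in the gas phase.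

How does the product end of the path stand against the reactant end? For the optimised structures, the calculation has a reaction energy in electronic energy between the minima at the two ends of the path at B3LYP-D3(BJ)/def2-SVP in the gas phase that comes to 3.8 kcal/mol. The first single point brings a reaction energy in electronic energy between the minima at the two ends of the path at M06-2X/def2-TZVP//B3LYP-D3(BJ)/def2-SVP in the gas phase that comes to 3.8 kcal/mol. The second brings a reaction energy in electronic energy between the minima at the two ends of the path at ωB97M-V/def2-TZVP//B3LYP-D3(BJ)/def2-SVP in the gas phase that comes to 4.0 kcal/mol.

What separates each single point from the geometries' own level at this one saddle point? Taking the levels in the same order, going from B3LYP-D3(BJ)/def2-SVP to M06-2X/def2-TZVP//B3LYP-D3(BJ)/def2-SVP, in electronic energy in the gas phase, raises the barrier, counted from the minimum at the reactant end of the path, by 4.1 kcal/mol. For the remaining level, going from B3LYP-D3(BJ)/def2-SVP to ωB97M-V/def2-TZVP//B3LYP-D3(BJ)/def2-SVP, in electronic energy in the gas phase, raises the barrier, counted from the minimum at the reactant end of the path, by 4.9 kcal/mol.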